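Question: for the addition of `CC(=O)[CH:6]=[N+:1]=[N-:4]` to `COC(=O)[C:2]#[C:5]C(F)(F)F`, giving `COC(=O)[C:2]1=[C:5](C(F)(F)F)[N:4]=[N:1][C@H:6]1C(C)=O`, follow the changing bonds along the computed path and state where the transition state lies and how high the barrier is.

Answer. Two bonds have to be made. C6-C2 forms between the diazo carbon and the alkyne carbon that bears the ester group. N4-C5 forms between the terminal nitrogen and the alkyne carbon that bears the trifluoromethyl group. No bond breaks outright. The structures as drawn show what the skeleton pays instead: C6-N1 drops to a single bond, and C2-C5 drops to a double bond. N1 and N4 stay joined, and in the product they stand next to each other in a ring of five atoms, which also holds C6, C2 and C5. C6 keeps its hydrogen and its acetyl group and becomes a stereocentre.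

The reacting atoms form a ring of five atoms at the transition state. That leaves three things open. Does the path hold an intermediate, or does it go through in one sweep? Where on the path is the top of the energy profile? How far have C6-C2 and N4-C5 each come at given points of the path?

Two conventions are needed to read the path. On the bonds, by bond order is meant the Wiberg bond order in the IAO basis. On the energies, barriers are counted from the complex of the two partners; unless something else is named they are given in electronic energy, in the gas phase, at B3LYP-D3(BJ)/def2-SVP.

As to the shape of the profile, the path runs in one stage. There is then one saddle point to place and one barrier to give.

The path is now followed from the reactant end. The things to look at are the two gaps that must close, from C6 to C2 and from N4 to C5, each with its length and its bond order, and the energy that goes with them. On the way up, 27% into the stretch of the path in which the bonds change, the electronic energy at B3LYP-D3(BJ)/def2-SVP in the gas phase stands at 15.7 kcal/mol above the complex of the two partners; C6-C2 is 2.36 Å long (bond order 0.18), N4-C5 is 2.31 Å long (0.19).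

Where is the top? In the calculation, the transition state lies at 37% of the stretch of the path in which the bonds change. By the usual classification, judged by how far the bond changes have come, the transition state is early.

Beyond the saddle point the same two contacts are read again, on the product side of the top, together with the energy there: 50% into the stretch of the path in which the bonds change, the electronic energy at B3LYP-D3(BJ)/def2-SVP in the gas phase stands at 14.3 kcal/mol above the complex of the two partners; C6-C2 is 2.06 Å long (bond order 0.49), N4-C5 is 2.06 Å long (0.47).

How do the two new bonds stand to each other in their progress? For the carbon-carbon contact, C6-C2 reaches half of its change at 51% of the stretch of the path in which the bonds change. For the nitrogen-carbon contact, N4-C5 reaches half of its change at 56% of that stretch.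

What remains is the height of the climb. The optimised saddle point has a barrier in electronic energy above the complex of the two partners at B3LYP-D3(BJ)/def2-SVP in the gas phase that comes to 16.9 kcal/mol. A single-point energy on the same geometries yields a barrier in electronic energy above the complex of the two partners at ωB97M-V/def2-TZVP//B3LYP-D3(BJ)/def2-SVP in the gas phase that comes to 17.7 kcal/mol.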